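`Cl[C:8]#[N+:2][O-:1].Fc1ccc([C:9](c2ccccc2)=[S:7])cc1`

Start with the ring of five atoms in which the bonds change: O1, N2, C8, S7 and C9. Here is the step as drawn: `Cl[C:8]#[N+:2][O-:1].Fc1ccc([C:9](c2ccccc2)=[S:7])cc1>>Fc1ccc([C@@:9]2(c3ccccc3)[O:1][N:2]=[C:8](Cl)[S:7]2)cc1`. As drawn, from left to right, this step is a 1,3-dipolar cycloaddition of a nitrile oxide to a thiocarbonyl group. Partner A is `[O-:1][N+:2]#[C:8]Cl`, which bears O1, N2 and C8, and partner B is `Fc1ccc([C:9](=[S:7])c2ccccc2)cc1`, which bears S7 and C9.

What can you read off the drawing? Chlorine sits on C8, and C9 carries a phenyl ring and a fluorophenyl ring. Two bonds must form, C8-S7 and O1-C9. S7-C9 drops to a single bond, and C8-N2, drawn triple, ends up double. So here are your questions. Does the path pass through an intermediate? Which new bond comes on sooner? Which partner gives up electrons, and which one pays for the bending?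

Take the path itself. The path runs in one stage. What do you find at the saddle point? The optimised structure has a single imaginary frequency of 242i cm-1 and lengths of 2.42 Å for C8-S7 and 2.75 Å for O1-C9 at the transition state. At the other end of the path you reach a C8-S7 distance of 1.76 Å at the product end of the path and an O1-C9 distance of 1.43 Å.

How do you judge progress? The bond orders are of Wiberg's kind, in the IAO basis and the charges are IAO charges, at B3LYP-D3(BJ)/def2-SVP. Which new bond has come further? The bond order of C8-S7 at the transition state, 0.28, is larger than that of O1-C9, 0.10. In terms of the whole change, C8-S7 has covered 26% of the way to its product bond order at the transition state, while O1-C9 has covered 10% of the way to its product bond order. And the sequence? Along the path C8-S7 changes before O1-C9. Where does that place the saddle point? On average the two forming bonds stand at 18% of their change in bond order at the transition state, and the transition state is early.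

Now, who gives electrons? Partner B has given up 0.10 e of charge at the transition state, and partner A has taken up 0.10 e of charge at the transition state. Look at S7, with -0.12 e on S7 at the reactant end of the path and -0.02 e on S7 at the transition state.

Next come the energies, and you need their convention: unless something else is named, barriers are counted from the separated molecules and given in electronic energy, in the gas phase, at ωB97M-V/def2-TZVP//B3LYP-D3(BJ)/def2-SVP. What does the bending cost? The electronic distortion energy of partner B at B3LYP-D3(BJ)/def2-SVP in the gas phase, 0.6 kcal/mol, is smaller than that of partner A, 8.8 kcal/mol. Opposite these costs stands an electronic interaction energy of -12.6 kcal/mol between the two distorted partners at the transition state at B3LYP-D3(BJ)/def2-SVP in the gas phase.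

How high is the climb, then? The calculation puts it at a barrier of 2.9 kcal/mol at ωB97M-V/def2-TZVP//B3LYP-D3(BJ)/def2-SVP in the gas phase, in electronic energy, above the separated molecules. And where does the step end? You arrive at a -51.4 kcal/mol reaction energy at ωB97M-V/def2-TZVP//B3LYP-D3(BJ)/def2-SVP in the gas phase, in electronic energy, between the separate, relaxed molecules of the two sides.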